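What is the barrier of the step `C[C:9](N)([CH:7]=O)[CH2:2][OH:8]>>C[C:9](N)([OH:8])[CH2:2][CH:7]=O`, and what does its transition state look like? The forecaster could see the two structures, the bonds that change, the level and the medium, and it could see no number of the calculation. In the reactant, C9 carries a methyl group, an amino group, the formyl carbon C7 and the methylene carbon C2, and C2 carries the hydroxyl oxygen O8. In the product, C9 still carries its methyl and amino groups, but O8 now sits on C9 and the formyl carbon C7 sits on C2. Two bonds form, C2-C7 and C9-O8, and two bonds break, C9-C7 and C2-O8. So the formyl group and the hydroxyl group trade places between two neighbouring carbons. At the transition state the reacting atoms form a ring of four atoms.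

The forecaster reasoned that this would be a double shift in a single step, with each migrating group bridging both carbons. It argued, mistakenly, that no lone pair and no pi system would assist the exchange, though the amino nitrogen and the migrating O8 both carry lone pairs that can take part. On that premise, the forecaster thought that the bridging carbon and oxygen would sit in electron-poor three-centre bonding. The amino group on C9 should stabilise positive character at that carbon as C9-C7 loosens, and the formyl group should carry some negative charge as it bridges. The forecaster judged that these effects would offer slight relief, and it inferred a barrier figure from that balance. The forecaster pictured a symmetric bridging structure. It expected the breaking C9-C7 and the forming C9-O8 to be stretched to like lengths. The forecaster judged reactant and product close in stability, and it concluded that the transition state should sit near the middle of the path. Both pairs of bonds should then be equally developed.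

Turning to the height of the climb, energies are given in electronic energy at B3LYP-D3(BJ)/def2-SVP in the gas phase, unless something else is named, and a barrier is counted from the minimum at the reactant end of the path. Two further methods were applied to the same structures. The climb comes out as a 95.4 kcal/mol barrier in electronic energy above the minimum at the reactant end of the path at M06-2X/def2-TZVP//B3LYP-D3(BJ)/def2-SVP in the gas phase. A second method gives a 93.6 kcal/mol barrier in electronic energy above the minimum at the reactant end of the path at ωB97M-V/def2-TZVP//B3LYP-D3(BJ)/def2-SVP in the gas phase. The method that supplied the structures gives a 90.4 kcal/mol barrier in electronic energy above the minimum at the reactant end of the path at B3LYP-D3(BJ)/def2-SVP in the gas phase. The blind forecast of 62.0 kcal/mol for the barrier in electronic energy above the minimum at the reactant end of the path at B3LYP-D3(BJ)/def2-SVP in the gas phase was 28.4 kcal/mol too low. The step as a whole comes with a reaction energy of -5.2 kcal/mol in electronic energy between the minima at the two ends of the path at B3LYP-D3(BJ)/def2-SVP in the gas phase.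

The saddle point between these minima has a single imaginary frequency of 806i cm-1. The geometry starts with the breaking bond. C9-C7 runs from a C9-C7 distance of 1.52 Å at the reactant end of the path to a C9-C7 distance of 2.43 Å at the transition state. The forecast of 2.15 Å for C9-C7 was 0.28 Å too short. On the forming side, C9-O8 stands between a C9-O8 distance of 1.42 Å at the product end of the path and a C9-O8 distance of 2.29 Å at the transition state. The forecast of 2.05 Å for C9-O8 was 0.24 Å too short. At the other carbon, C2-O8 runs from a C2-O8 distance of 1.40 Å at the reactant end of the path to a C2-O8 distance of 1.91 Å at the transition state. For C2-C7 the path holds a C2-C7 distance of 2.10 Å and a C2-C7 distance of 1.51 Å at the product end of the path.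

The next question is how far each bond has come, and here the bond orders are of Wiberg's kind, in the IAO basis and the charges are IAO charges. Among the breaking bonds, the bond order of C9-C7 at the transition state, 0.13, is smaller than that of C2-O8, 0.38. Among the forming bonds, the bond order of C9-O8 at the transition state, 0.15, is smaller than that of C2-C7, 0.38. For the breaking pair, C9-C7 stands at 87% of its change in bond order at the transition state, and C2-O8 stands at 64% of its change in bond order. For the forming pair, C2-C7 stands at 37% of its change in bond order, and C9-O8 stands at 13% of its change in bond order. The forecast of symmetric bridging with equally developed pairs does not hold: both migrating groups are bonded more weakly to C9 than to C2, and breaking runs ahead of forming. As for the sequence, along the path C9-C7 changes before C9-O8, and along the path C2-O8 changes before C9-O8. The path has a single stage. On average the four forming and breaking bonds stand at 50% of their change in bond order at the transition state. The blind forecast that the transition state would be central holds: this is a central transition state.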